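`CC(C)[C@@H:9]([CH2:5][CH:8]=[CH2:6])[CH:4]=[CH2:2]>>CC(C)/[CH:9]=[CH:4]\[CH2:2][CH2:6][CH:8]=[CH2:5]`

`C[Si](C)(C)[C@H:9]([CH2:5][CH:8]=[CH2:6])[CH:4]=[CH2:2]>>C[Si](C)(C)/[CH:9]=[CH:4]\[CH2:2][CH2:6][CH:8]=[CH2:5]`

The two reactions drawn here belong to one class: read from left to right, each is a Cope rearrangement.

Both the isopropyl member and the trimethylsilyl member start from the same open-chain skeleton of six carbons, running C2, C4, C9, C5, C8, C6. Its two terminal double bonds are C4-C2 and C6-C8. The middle carbon C9 carries a vinyl arm (C4 and C2), an allyl arm (C5, C8 and C6), one hydrogen and the one group that differs. In both reactions, the new carbon-carbon bond C6-C2 forms between the two chain ends, and C5-C9 breaks in the same step. The double bonds then shift along the chain: C6-C8 drops to a single bond, C4-C2 drops to a single bond, C8-C5 rises to a double bond and C9-C4 rises to a double bond. The one change between the members is the group on C9. The isopropyl group is joined to it through a carbon bearing two methyl groups, the trimethylsilyl group through a silicon bearing three methyl groups. That group sits directly on a reacting atom, one that loses a bond. Each product is again an open-chain diene, with a terminal alkene at one end and, at the other, an internal alkene that bears the varied group, drawn cis to the chain.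

Both levels are asked on one set of geometries, optimised at B3LYP-D3(BJ)/def2-SVP; the zero of both barriers is the reactant at its lowest located minimum; at 1.0 kcal/mol or less a gap counts as too close to call; electronic energy and the gas phase hold for every barrier here. For the isopropyl member the barrier at B3LYP/def2-SVP is 35.0 kcal/mol, for the trimethylsilyl member it is 36.4 kcal/mol: the two lie 1.4 kcal/mol apart, and the isopropyl member has the lower barrier. At B3LYP-D3(BJ)/def2-SVP the calculation gives 32.3 kcal/mol for the isopropyl member and 32.4 kcal/mol for the trimethylsilyl member; at 0.1 kcal/mol apart the two are too close to call. Set against B3LYP/def2-SVP, B3LYP-D3(BJ)/def2-SVP moves the isopropyl member's barrier by -2.7 kcal/mol and the trimethylsilyl member's by -4.0 kcal/mol: the gap (the trimethylsilyl member's barrier less the isopropyl member's) goes from +1.4 kcal/mol to +0.1 kcal/mol and so moves by 1.3 kcal/mol. With 249 pairs of 192 reactions of this class counted, the median size of a barrier's move is 2.7 kcal/mol, that of a gap's move 0.5 kcal/mol; 0.9 kcal/mol or less holds for eight of ten gaps; counted over the 152 pairs whose gap is called at B3LYP/def2-SVP: the same order at B3LYP-D3(BJ)/def2-SVP in 130, the other order in 1, too close to call in 21; this pair is among those counted. Turning to a further pair of the class, the gap at B3LYP/def2-SVP carries over to B3LYP-D3(BJ)/def2-SVP as it is, within 0.9 kcal/mol in eight cases of ten; a single barrier is another matter: its median move, 2.7 kcal/mol, is at least twice the gap's, 0.5 kcal/mol; the 0.9 kcal/mol comes from the spread of the gaps' moves and holds nothing of the error of either level. With 1.3 kcal/mol, the move of this pair's gap lies beyond the 0.9 kcal/mol that eight of ten keep; the order of the two is called at B3LYP/def2-SVP and too close to call at B3LYP-D3(BJ)/def2-SVP.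

How often such an estimate holds was counted on some computed cases of the class; for further cases it may hold less often.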